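Imagine you are sitting beside a forecaster who has a drawing and a question. What could it see? The structures, the bonds that change and the level of the calculation to come. What could it not see? Any number from that calculation. So let us begin where it began, with the reaction as drawn: `CO[C@:9]12[CH:5]=[CH:6][C@H:4]([C:2](=O)[O:1]1)[C:7](C(F)(F)F)=[CH:8]2>>CO[c:9]1[cH:5][cH:6][cH:4][c:7](C(F)(F)F)[cH:8]1.O=[C:2]=[O:1]`.

As drawn, from left to right, this step is a retro-Diels-Alder loss of carbon dioxide from the bicyclic adduct of a 2-pyrone and an alkyne.

Read the drawing with me. C9 carries the methoxy group and is bonded to O1. C2 is the carbonyl carbon, bonded to both O1 and C4, so C2 and O1 form the bridge that leaves. The trifluoromethyl group sits on C7. Two bonds break, C4-C2 and C9-O1, and the six ring carbons C9, C5, C6, C4, C7 and C8 remain as a benzene ring.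

What would you reason from that? The forecaster expected a strongly exergonic step, with a benzene ring and carbon dioxide as the products. It reasoned that such a driving force should place the transition state early. Next came the substituents. Stretching C9-O1 should put positive character on C9, and the methoxy oxygen should stabilize it by donation. The forecaster argued that the departing oxygen would be comfortable with negative charge. The forecaster concluded that C9-O1 would be the longer of the two breaking bonds at the transition state. C4-C2 was expected to trail, since it should have no polar assistance. The forecaster expected the methoxy assistance to keep the barrier beneath that of an unassisted step.

Now turn to the calculation. The optimised saddle point has a single imaginary frequency of 389i cm-1, so you are looking at a genuine transition state. Take the carbon-carbon bond to the bridge. The path starts from a C4-C2 distance of 1.55 Å at the reactant end of the path and arrives at a C4-C2 distance of 1.67 Å at the transition state. The forecast of 1.95 Å for C4-C2 is 0.28 Å longer than the calculated value.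

What about the carbon-oxygen bond? Here you start from a C9-O1 distance of 1.49 Å at the reactant end of the path and arrive at a C9-O1 distance of 1.92 Å at the transition state. The forecast of 2.20 Å for C9-O1 is 0.28 Å longer than the calculated value.

Lengths are one measure, and bond orders are another. The charges are IAO charges and the bond orders are of Wiberg's kind, in the IAO basis, at B3LYP-D3(BJ)/def2-SVP. The two breaking bonds appear as C4-C2 with a bond order of 0.73 at the transition state and C9-O1 with a bond order of 0.42. Inside the ring, the two drawn double bonds stand as C6-C5 with a bond order of 1.79 and C7-C8 with a bond order of 1.74. Across the bridge you find O1-C2 with a bond order of 1.34.

How far along is the step, then? C4-C2 has made 19% of its change in bond order, and C9-O1 has made 50% of its change in bond order. On average the two breaking bonds stand at 34% of their change in bond order. The blind forecast that the transition state would be early holds: the saddle point is early. Of the stretching of the two breaking bonds in the imaginary mode, C9-O1 makes up 73%. Along the path the bonds change in one stage.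

That leaves the energies. The level is ωB97M-V/def2-TZVP//B3LYP-D3(BJ)/def2-SVP in the gas phase and the energies are given in free energy (low modes after Grimme, 1 M), unless something else is named; a barrier is counted from the reactant at its lowest located minimum. For the step as a whole, the calculation arrives at a reaction energy in free energy (low modes after Grimme, 1 M) between the separate, relaxed molecules of the two sides at ωB97M-V/def2-TZVP//B3LYP-D3(BJ)/def2-SVP in the gas phase that comes to -54.2 kcal/mol. And how high is the climb to the transition state? You have a 10.6 kcal/mol barrier in free energy (low modes after Grimme, 1 M) above the reactant at its lowest located minimum at ωB97M-V/def2-TZVP//B3LYP-D3(BJ)/def2-SVP in the gas phase. The blind forecast of 22.0 kcal/mol for the barrier in free energy (low modes after Grimme, 1 M) above the reactant at its lowest located minimum at ωB97M-V/def2-TZVP//B3LYP-D3(BJ)/def2-SVP in the gas phase lies 11.4 kcal/mol over the calculated value.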